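`C[C@@H:3]1[C:7](=O)[NH:6][C@@H:1]1C`

Which of C1-C3, N6-C7, C3-C7 and C1-N6 have to be broken, and which made double, in `C[C@@H:3]1[C:7](=O)[NH:6][C@@H:1]1C>>[H]/[N:6]=[CH:1]\C.C[CH:3]=[C:7]=O`? Sorted by what happens to the bonds, this step stands with steps that start from one molecule, from two public data sets, recomputed at one level, in which likewise a carbon-carbon bond breaks, a carbon-nitrogen bond breaks, a carbon-carbon single bond becomes a double bond and a carbon-nitrogen single bond becomes a double bond. In the steps of one class the same bonds change and the same ones share an atom; the members have at most 9 non-hydrogen atoms. The reactant `C[C@@H:3]1[C:7](=O)[NH:6][C@@H:1]1C` is a four-membered lactam whose ring runs through C1, C3, C7 and N6. C7 is the carbonyl carbon: it bears the oxygen and is bonded to C3 and to N6. N6 is the amide nitrogen and bears one hydrogen. C1 and C3 are the two stereocentres of the ring, and each bears one methyl group and one hydrogen. C1-C3 joins these two carbons, N6-C7 is the amide bond, and the two are opposite edges of the ring. C1-C3 breaks and N6-C7 breaks, and one molecule becomes two. At the saddle point, C1, C3, C7 and N6 are the reacting atoms, in a ring of four atoms. C1-N6 rises to a double bond in the imine `[H]/[N:6]=[CH:1]\C`, where N6 now bears only its hydrogen besides C1. C3-C7 rises to a double bond in the ketene `C[CH:3]=[C:7]=O`, where C7 now has two double bonds, one to C3 and one to oxygen. Both barriers count from the minimum at the reactant end of the path, at B3LYP-D3(BJ)/def2-SVP in the gas phase, with geometries and harmonic frequencies of that level; in this class one molecule passes through the saddle point. A barrier with zero-point energy is the electronic barrier plus the change in the energy that vibrations retain at absolute zero. This step has an electronic barrier of 60.8 kcal/mol; with zero-point energy it stands at 57.6 kcal/mol: a correction of -3.2 kcal/mol. 77 of this class's steps give a median correction of -3.1 kcal/mol; their middle four fifths span -3.9 kcal/mol to -1.9 kcal/mol; the step told here lies inside that range. The rule to carry over: electronic barrier less 3.1 kcal/mol gives the barrier with zero-point energy, within 1.2 kcal/mol for at least four in five counted steps. Here: 57.7 kcal/mol with the median correction, 57.6 kcal/mol by the calculation: 0.1 kcal/mol apart, inside the margin.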